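The bonds to be made in `C/[N:6]=[N+:9](\C)[N-:8]C(=O)C(F)(F)F.CO[C:3]#[C:5]C>>CO[C:3]1=[C:5](C)[N:8](C(=O)C(F)(F)F)[N:9](C)[N:6]1C` are N6-C3 and N8-C5, and the bonds to be reduced in order are N6-N9 and C3-C5. The step drawn here, read from left to right, is a 1,3-dipolar cycloaddition of an azimine to an alkyne. The azimine `C/[N:6]=[N+:9](\C)[N-:8]C(=O)C(F)(F)F` is an open chain of three nitrogen atoms, N6, N9 and N8. N6 carries a methyl group and is joined to N9 by a double bond. N9, the middle nitrogen, carries a second methyl group and the formal positive charge. N8 carries the formal negative charge and a trifluoroacetyl group, whose carbonyl carbon is bonded directly to N8 and bears the trifluoromethyl group. N9 and N8 are joined by a single bond as drawn, in the azimine and in the product. The alkyne `C[C:5]#[C:3]OC` has different groups at its two ends: C3 carries a methoxy group, bonded through oxygen, and C5 carries a methyl group, with a triple bond between them. The labels fix the pairing of the ends: N6 is paired with the methoxy carbon C3, and N8 with the methyl carbon C5. N6-C3 forms and N8-C5 forms. N6-N9 drops to a single bond, and C3-C5 drops to a double bond. As drawn, no atom leaves either molecule. The product `CO[C:3]1=[C:5](C)[N:8](C(=O)C(F)(F)F)[N:9](C)[N:6]1C` is a neutral five-membered ring of three nitrogen atoms and two carbon atoms, with no formal charges. C3 now bears N6 and the methoxy group, C5 bears N8 and the methyl group, and the one double bond of the ring lies between these two carbons. Geometries from B3LYP-D3(BJ)/def2-SVP; on them electronic energies in the gas phase, barriers from the separated molecules. 5.4 kcal/mol at B3LYP-D3(BJ)/def2-SVP, 12.6 kcal/mol at B3LYP-D3(BJ)/def2-TZVP: this step's barrier moves by +7.2 kcal/mol between the two. The class's own record, 255 steps computed alike: a median move of +5.2 kcal/mol, eight of ten from +3.7 kcal/mol to +6.3 kcal/mol: this step lies over the upper end of that span. In eight of ten or more of these steps the class's median, added to the barrier at B3LYP-D3(BJ)/def2-SVP, gave the barrier at B3LYP-D3(BJ)/def2-TZVP to within 1.5 kcal/mol: on a next step of the class computed alike allow for that much. Held against this step: the sum, 10.6 kcal/mol, lies 2.0 kcal/mol from the barrier at B3LYP-D3(BJ)/def2-TZVP, 12.6 kcal/mol: outside the allowance.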